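Look at the drawing `C[Si:7](C)(C)[C@@H:4]1[CH:8]=[CH:3][CH:2]=[C:5]1OC(F)(F)F>>C[Si:7](C)(C)[C@:5]1(OC(F)(F)F)[CH:4]=[CH:8][CH:3]=[CH:2]1` for what sits where. On the left-hand side, C4 carries a trimethylsilyl group, which is Si7 with its three methyl groups, and C4 also keeps one hydrogen. Right beside it, C5 carries a trifluoromethoxy group, bonded to the ring through oxygen, with three fluorines on the group's carbon.

The step drawn here, read from left to right, is a [1,5]-sigmatropic shift of a silyl group around a cyclopentadiene ring.

I start by walking round the ring of the left-hand molecule. It is a five-membered carbon ring: C4, C8, C3, C2, C5, with C5 joined back to C4. C4 is its one saturated carbon. The two double bonds are C3-C8 and C5-C2, and C2-C3 is the single bond between them. C8, C3 and C2 each carry one hydrogen, and C5 carries none. The two groups therefore sit on neighbouring ring carbons: silicon on the saturated one, oxygen on a double-bond carbon.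

Now follow the silicon. Si7-C5 forms and Si7-C4 breaks, so the trimethylsilyl group moves from C4 to the neighbouring C5, with its three methyl groups unchanged. That makes one bond formed and one bond broken. The ring's double bonds move as well. C5-C2 drops to a single bond, and C3-C8 drops to a single bond. C4-C8 rises to a double bond, and C2-C3 rises to a double bond.

The right-hand molecule is again a cyclopentadiene ring, with the same five carbons in the same order. Its saturated carbon is now C5, and its double bonds are C4-C8 and C2-C3. C5 holds Si7, the oxygen of the trifluoromethoxy group, C4 and C2, so silicon and oxygen now share one carbon. C4 is left with its hydrogen, C5 and C8. No hydrogen changes carbon in this step: C4, C8, C3 and C2 each carry one on both sides of the arrow. The trifluoromethoxy group stays on C5 on both sides as well.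

A bond's progress is the share made of its change in Wiberg bond order from end to end of the path; the energies, electronic, in the gas phase, at B3LYP-D3(BJ)/def2-SVP, count from the minimum at the reactant end of the path. This step's barrier is 19.4 kcal/mol and its reaction energy +6.6 kcal/mol. The saddle point has Si7-C5 at 2.24 Å (bond order 0.35) and Si7-C4 at 2.24 Å (bond order 0.36).

The 152 steps of its class, computed alike, have a median of 51% for how far the two forming and breaking bonds have come at the saddle point, and eight of ten lie between 49% and 54%; here it is 51% on the mean: this step lies inside that span. These steps split at their median reaction energy, +1.4 kcal/mol: the half with the lower reaction energies has its saddle points at a median of 50%, the other half at 52%: in this class the bonds have come less far at the saddle points of the steps with the lower reaction energies; this step is of the half with the higher reaction energies. Taken class by class, 87 classes computed alike: the classes' saddle points lie at a median of 27% in the third with the most downhill median reaction energies (-107.9 kcal/mol to -31.5 kcal/mol), 39% in the middle third, 51% in the third at the uphill end (-9.5 kcal/mol to +39.7 kcal/mol); this step's class, at +1.4 kcal/mol, belongs to the last third; for related steps textbooks know this direction, the more downhill the earlier the saddle point, as the Hammond postulate. In this step's class the bonds have come within 3 points of the class's median in eight of ten or more of the steps: so much to allow for on a next step of the class; less far the lower that next step's reaction energy.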